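`C[C:3](C)=[C:5](N)/[C:7](N)=[CH:6]/C`

A: Start with what sits where. C3 carries two methyl groups and has no hydrogen. C5 and C7 each carry one amino group, and these two carbons stand next to each other in the middle of the chain. C6 carries one methyl group and one hydrogen. The reaction as drawn is `C[C:3](C)=[C:5](N)/[C:7](N)=[CH:6]/C>>C[C:3]1(C)[C:5](N)=[C:7](N)[CH:6]1C`.

B: So C3 and C6, the two ends of that four-carbon chain, end up bonded to each other. What else changes?

A: C3-C6 forms. C5-C3 drops to a single bond and C7-C6 drops to a single bond, while C5-C7 rises to a double bond. In the drawn product the two amino groups stand on the same double bond. The four carbons of the chain make up a four-membered ring there, and C3 keeps both of its methyl groups.

B: What could one foresee from these structures with no calculation at hand?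

A: The forecaster reasoned that closing a four-membered ring is costly. It argued that one double bond's worth of conjugation would be traded for a single bond in a small ring. The forward step should be clearly uphill, and the forecaster concluded that the transition state should look like the product more than the reactant.

B: And the substituents?

A: The forecaster thought they should change this only slightly. The forecaster expected the amino groups on C5 and C7 to make up part of the lost conjugation. It argued that the methyl groups on C3 and C6 should push the barrier up somewhat. From this balance the forecaster guessed a value for the barrier.

B: And the shape of the path?

A: The forecaster expected a single concerted passage with no intermediate and no shoulder. It expected a late transition state with C3-C6 already short at the saddle point.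

B: Then let us walk it. What are the conventions for the numbers?

A: Barriers are counted from the minimum at the reactant end of the path; unless something else is named they are given in electronic energy, in the gas phase, at B3LYP-D3(BJ)/def2-SVP. Charges are IAO charges and bond orders are Wiberg bond orders in the IAO basis.

B: What should I watch on the way up?

A: The gap between C3 and C6, where the new bond closes. At 26% of the stretch of the path in which the bonds change the electronic energy at B3LYP-D3(BJ)/def2-SVP in the gas phase is 22.5 kcal/mol above the minimum at the reactant end of the path, with C3-C6 at 2.64 Å (bond order 0.14).

B: How high is the top, and where does it lie?

A: The transition state comes at 66% of the stretch of the path in which the bonds change. The computed climb is a 36.8 kcal/mol barrier in electronic energy above the minimum at the reactant end of the path at B3LYP-D3(BJ)/def2-SVP in the gas phase. Beside it stands a 38.6 kcal/mol barrier in electronic energy above the minimum at the reactant end of the path at ωB97M-V/def2-TZVP//B3LYP-D3(BJ)/def2-SVP in the gas phase. On the height, the blind forecast of 37.0 kcal/mol for the barrier in electronic energy above the minimum at the reactant end of the path at B3LYP-D3(BJ)/def2-SVP in the gas phase lies 0.2 kcal/mol over the calculated value and counts as a hit.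

B: How far along is the new bond around there?

A: C3-C6 reaches half of its change at 64% of the stretch of the path in which the bonds change. The blind forecast that the transition state would be late does not hold: judged by how far the bond changes have come, the transition state is central.

B: Does the path hold one stage or two?

A: The forecast that the path would run in one stage holds: along the path the bonds change in one stage.

B: Then go past the top. What is there to see at the new bond?

A: The ring bond again. At 75% of the stretch of the path in which the bonds change the electronic energy at B3LYP-D3(BJ)/def2-SVP in the gas phase is 35.1 kcal/mol above the minimum at the reactant end of the path, with C3-C6 at 2.06 Å (bond order 0.67). The point at 75% of that stretch is not the path's end: its energy stands 28.9 kcal/mol above the minimum at the product end of the path. The calculation gives a reaction energy of 6.2 kcal/mol in electronic energy between the minima at the two ends of the path at B3LYP-D3(BJ)/def2-SVP in the gas phase.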